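On seeing `[H]/N=[C:7](/C)[O:8][CH:5]=O`, the forecaster reasoned that a formyl hydrogen handed over to the carbon on the other side of the ester oxygen would force four atoms into one small ring. The forecaster judged that such a ring should give the migrating hydrogen poor overlap, and it reasoned that the barrier should therefore not be an easy one. The forecaster argued that C7 could accept a hydrogen of hydride-like character, and it thought that the imine group could take up electron density as the carbon-oxygen bond loosened. The forecaster held that the stability of the departing carbon dioxide should bring the barrier down below what it would assume for fragmentations of unassisted alkyl formates. For the geometry, the forecaster pictured the hydrogen roughly equally shared between its two carbons, with the breaking bond expected to be stretched and the forming bond expected to be somewhat longer than it. The forecaster concluded that the transition state would be central.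

The structures themselves fix the bookkeeping. The whole step is `[H]/N=[C:7](/C)[O:8][CH:5]=O>>[H]/N=[CH:7]/C.O=[C:5]=[O:8]`. In the reactant, C7 carries the imine nitrogen, a methyl group and O8, and O8 is bonded to the formyl carbon C5, which carries H5. In the products `[H]/N=[CH:7]/C` and `O=[C:5]=[O:8]`, the former H5 sits on C7 and O8 belongs to carbon dioxide. C7-H5 forms, C5-H5 breaks and C7-O8 breaks. The reacting atoms C7, O8, C5 and H5 form a ring of four atoms at the transition state.

The geometry comes next. For the two bonds that break, the calculation gives a C5-H5 distance of 1.10 Å in the reactant as the data set optimised it and a C7-O8 distance of 1.43 Å. At the saddle point it gives lengths of 1.59 Å for C7-H5 and 1.26 Å for C5-H5 and 2.10 Å for C7-O8 at the transition state. The bond that forms reaches a C7-H5 distance of 1.11 Å in the products as the data set optimised them together. The vibrational analysis of the saddle point gives a single imaginary frequency of 853i cm-1.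

How far has each bond changed at the saddle point? For this question, the charges are IAO charges and the bond orders are of Wiberg's kind, in the IAO basis, at B3LYP-D3(BJ)/def2-SVP on the data set's geometries. The calculation gives C7-H5 with a bond order of 0.25 at the transition state and C5-H5 with a bond order of 0.58. By both length and bond order, the calculation leaves the hydrogen more on C5, and less equally shared, than the forecaster pictured. For the two bonds at O8 it gives C7-O8 with a bond order of 0.23 and O8-C5 with a bond order of 1.45. Expressed as shares of the change, C7-H5 has made 26% of its change in bond order, and C5-H5 has made 35% of its change in bond order. For the carbon-oxygen bond, C7-O8 has made 75% of its change in bond order. On the comparison among them: at the transition state, C7-H5 is less advanced than C7-O8, and C7-O8 is further along than C5-H5 at the transition state. As a mean, on average the three forming and breaking bonds stand at 45% of their change in bond order at the transition state.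

The charges describe the hydrogen and the oxygen in two of the pictures. The calculation places 0.12 e on H5 in the reactant as the data set optimised it and -0.35 e on O8. At the saddle point it places 0.01 e on H5 at the transition state and -0.50 e on O8.

The remaining question is the height of the saddle point. Throughout, energies are given in electronic energy with zero-point energy at B97-D3/def2-mSVP in the gas phase, unless something else is named, and a barrier is counted from the reactant as the data set optimised it. The energies at B97-D3/def2-mSVP are those of the data set of Grambow, Pattanaik and Green; the set checked that the motion of the imaginary mode fits the bonds that change and reports no path followed down from the saddle point; bond orders, charges and any energy named at B3LYP-D3(BJ)/def2-SVP are ours, on the data set's geometries. The calculation gives a barrier of 43.7 kcal/mol in electronic energy with zero-point energy at B97-D3/def2-mSVP in the gas phase (above the reactant as the data set optimised it). For the two sides it gives a reaction energy of -14.9 kcal/mol in electronic energy with zero-point energy at B97-D3/def2-mSVP in the gas phase (between the two sides as the data set optimised them). The back reaction, in which carbon dioxide and the imine recombine, faces a reverse barrier of 58.6 kcal/mol in electronic energy with zero-point energy at B97-D3/def2-mSVP in the gas phase (above the products as the data set optimised them together, as one complex).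

The guesses can now be taken one at a time. On the barrier: the blind forecast of 46.0 kcal/mol for the barrier in electronic energy with zero-point energy at B97-D3/def2-mSVP in the gas phase (above the reactant as the data set optimised it) came out 2.3 kcal/mol too high. On the forming bond to hydrogen: the blind forecast of 1.50 Å for C7-H5 at the transition state came out 0.09 Å too short, which counts as a hit. On the breaking bond to hydrogen: the forecast of 1.40 Å for C5-H5 came out 0.14 Å too long, which counts as a hit. On the character of the saddle point: the blind forecast that the transition state would be central holds: the transition state is central.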